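`C[N-:5][N+:1]#[C:4]c1ccc(F)cc1.c1csc([C:3]#[CH:8])c1`

Five atoms make up the ring in which the bonds change: N5, N1, C4, C8 and C3. The step that joins them is drawn as `C[N-:5][N+:1]#[C:4]c1ccc(F)cc1.c1csc([C:3]#[CH:8])c1>>C[n:5]1[n:1][c:4](-c2ccc(F)cc2)[cH:8][c:3]1-c1cccs1`.

As drawn, from left to right, this step is a 1,3-dipolar cycloaddition of a nitrile imine to an alkyne.

What does each molecule on the left side bring to that ring? The nitrile imine `C[N-:5][N+:1]#[C:4]c1ccc(F)cc1` brings three of the five atoms, the chain N5, N1, C4. N5 has a formal negative charge, N1 has a formal positive charge, and a triple bond is drawn from N1 to C4. A methyl group sits on N5, and a para-fluorophenyl group sits on C4.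

The alkyne `[CH:8]#[C:3]c1cccs1` brings the other two atoms. C3 bears a thiophene ring, attached through the ring carbon next to sulfur, and C8 is the terminal carbon, with its hydrogen.

What stands on the right side? One molecule, the pyrazole `Cn1nc(-c2ccc(F)cc2)cc1-c1cccs1`, drawn with no formal charges.

Which bonds are new? C4-C8 forms between the aryl-bearing carbon of the nitrile imine and the terminal carbon of the alkyne. N5-C3 forms between the methylated nitrogen and the alkyne carbon that bears the thiophene ring. These two new bonds close the pyrazole ring.

Which bonds are gone? As drawn, none breaks outright. C4-N1 and C8-C3, both drawn as triple bonds on the left side, are no longer triple on the right side, where both stand as bonds of the pyrazole ring.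

Energies, geometries and harmonic frequencies alike come from B3LYP-D3(BJ)/def2-SVP, gas phase; throughout this class two molecules become one; the two reaction energies told here are taken between the separate, relaxed molecules of the two sides, as the product side's energy less the reactant side's; 298.15 K, every species an ideal gas at 1 atm. For this step the calculation gives a reaction energy of -112.1 kcal/mol in electronic energy and of -91.6 kcal/mol in free energy: its correction is +20.5 kcal/mol. Two molecules end as one, so free motion has turned into vibration: the entropy term alone comes to +16.0 kcal/mol; the rest of the correction, +4.5 kcal/mol, is zero-point energy and thermal enthalpy. Leaving the class aside and counting all 22,021 computed steps in which two molecules become one, none larger than 28 non-hydrogen atoms, +18.1 kcal/mol is the median correction, and from +16.1 kcal/mol to +19.7 kcal/mol lie four in five; for a similar step of a class not counted here: add 18.1 kcal/mol to its electronic reaction energy; margin 2.0 kcal/mol. That count is mostly of cycloadditions, though, and a whole class of any kind can lie outside its margin, often at about 15 kcal/mol. Narrowed to this class (384 counted steps) the median correction is +20.0 kcal/mol and four in five fall between +18.5 kcal/mol and +21.5 kcal/mol; the step told here stands inside that range. The finer rule puts the reaction energy in free energy of a further step of the class at its electronic reaction energy plus 20.0 kcal/mol, margin 1.5 kcal/mol (how far that range reaches from its median); it is the correction's spread that the margin measures: how accurate the reaction energy is at this level is another matter. On this step, by the count of molecules alone, -112.1 kcal/mol plus 18.1 kcal/mol gives -94.0 kcal/mol, 2.4 kcal/mol from the computed -91.6 kcal/mol: outside the count's margin of 2.0 kcal/mol. By the class's median, -112.1 kcal/mol plus 20.0 kcal/mol, the estimate for this step is -92.1 kcal/mol: a gap of 0.5 kcal/mol to the computed -91.6 kcal/mol, inside the class's margin of 1.5 kcal/mol; here the class's rule comes nearer.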